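Which number is the barrier of this step, when one and the same saddle point can be quoted in several ways?

Let us start with the drawing: `c1csc([C:4]#[N+:3][O-:8])c1.C[C:5]#[C:1]C(F)F>>C[c:5]1[c:4](-c2cccs2)[n:3][o:8][c:1]1C(F)F`. On the left stands a nitrile oxide: C4 is triply bonded to N3, N3 carries a formal positive charge, and O8 on N3 carries a formal negative charge. C4 bears a thiophene ring, joined through the ring carbon next to the sulfur. The other partner is an alkyne, with C5 and C1 sharing the triple bond. C5 bears a methyl group and C1 bears a difluoromethyl group. Two bonds form, C4-C5 and O8-C1. The product holds a new ring of five atoms, running C4, N3, O8, C1, C5 and back to C4, and each of the three groups stays on its own carbon.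

The step drawn here, read from left to right, is a 1,3-dipolar cycloaddition of a nitrile oxide to an alkyne.

Two things are open. How high is the saddle point between these two ends? And what happens to that height as we pass from one kind of energy to the next?

One convention comes with every number from here on: here the level is ωB97M-V/def2-TZVP//B3LYP-D3(BJ)/def2-SVP in the gas phase, energies are told in electronic energy and a barrier is measured from the complex of the two partners, save where something else is named. Start with the bare potential surface, where the step faces a barrier of 20.1 kcal/mol at ωB97M-V/def2-TZVP//B3LYP-D3(BJ)/def2-SVP in the gas phase, in electronic energy, above the complex of the two partners.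

Now add the vibrations, one term at a time. The zero-point term comes next, and with it the step shows a barrier of 20.1 kcal/mol at ωB97M-V/def2-TZVP//B3LYP-D3(BJ)/def2-SVP in the gas phase, in electronic energy with zero-point energy, above the complex of the two partners. The thermal terms take us on to the enthalpy, where the calculation has a barrier of 19.1 kcal/mol at ωB97M-V/def2-TZVP//B3LYP-D3(BJ)/def2-SVP in the gas phase, in enthalpy, above the complex of the two partners. The free energy is the next kind, and there the step faces a barrier of 22.0 kcal/mol at ωB97M-V/def2-TZVP//B3LYP-D3(BJ)/def2-SVP in the gas phase, in free energy (harmonic, 1 atm), above the complex of the two partners. Seen as a shift, at B3LYP-D3(BJ)/def2-SVP in the gas phase, free energy (harmonic, 1 atm) in place of electronic energy raises the barrier, counted from the complex of the two partners, by 1.9 kcal/mol.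

The low modes can also be handled in another way, and that treatment gives a barrier of 21.3 kcal/mol at ωB97M-V/def2-TZVP//B3LYP-D3(BJ)/def2-SVP in the gas phase, in free energy (low modes after Grimme, 1 atm), above the complex of the two partners.

One choice remains. The standard state of a free energy for dissolved species is the fixed concentration at which each species is taken to be present. On that footing, the harmonic treatment gives a barrier of 22.0 kcal/mol at ωB97M-V/def2-TZVP//B3LYP-D3(BJ)/def2-SVP in the gas phase, in free energy (harmonic, 1 M), above the complex of the two partners. The treatment of the low modes named above gives a barrier of 21.3 kcal/mol at ωB97M-V/def2-TZVP//B3LYP-D3(BJ)/def2-SVP in the gas phase, in free energy (low modes after Grimme, 1 M), above the complex of the two partners.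

Where does the step lead? The step has a reaction energy of -77.0 kcal/mol at ωB97M-V/def2-TZVP//B3LYP-D3(BJ)/def2-SVP in the gas phase, in electronic energy, between the minima at the two ends of the path. The path shows a reaction energy of -70.2 kcal/mol at B3LYP-D3(BJ)/def2-SVP in the gas phase, in electronic energy, between the minima at the two ends of the path.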